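How high is the barrier of the step `FC(F)(F)[C:6](=[NH:7])[O:4][CH2:1]/[CH:5]=[CH:3]\C1CCC1>>FC(F)(F)[C:6]([NH:7][C@H:3](C1CCC1)[CH:5]=[CH2:1])=[O:4]`, and how does that number change with its starting point, the level of theory and the medium?

C6 carries the trifluoromethyl group and is bonded to N7 and O4. O4 sits on the methylene carbon C1, and C1 is joined to C5. C5 is double-bonded to C3, which bears the cyclobutyl group. As drawn, N7-C3 forms and O4-C1 breaks. C6-O4 and C1-C5 each rise to a double bond, while N7-C6 and C5-C3 each drop to a single bond.

As drawn, from left to right, this step is a [3,3]-sigmatropic rearrangement of an allylic imidate to an amide (the Overman type).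

The reacting atoms form a ring of six atoms, and the transition state is a chair.

From the structures alone, one would expect the exchange of imidate for amide to release energy. The forecaster reasoned that the trifluoromethyl group should strengthen this preference by making the imidate less stable. The forecaster judged that moving from an internal to a terminal alkene would cost some energy, but that amide formation would outweigh this cost. The forecaster expected a clearly exothermic step.

For the barrier, the forecaster pictured a well-organised concerted transition state. It reasoned that the trifluoromethyl group should lower the barrier by weakening the carbon-oxygen bond that breaks. It expected the cyclobutyl group on C3 to add some cost where the new bond forms.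

The setting, unless another is named: electronic energy, ωB97M-V/def2-TZVP//B3LYP-D3(BJ)/def2-SVP, the gas phase, with a barrier measured from the reactant at its lowest located minimum.

On this footing, the calculation arrives at a barrier that comes to 34.6 kcal/mol in electronic energy above the reactant at its lowest located minimum at ωB97M-V/def2-TZVP//B3LYP-D3(BJ)/def2-SVP in the gas phase. The blind forecast of 28.0 kcal/mol for the barrier in electronic energy above the reactant at its lowest located minimum at ωB97M-V/def2-TZVP//B3LYP-D3(BJ)/def2-SVP in the gas phase came out 6.6 kcal/mol too low.

The count can also begin at the minimum at the reactant end of the path. From there, the same saddle point has a barrier that comes to 26.3 kcal/mol in electronic energy above the minimum at the reactant end of the path at ωB97M-V/def2-TZVP//B3LYP-D3(BJ)/def2-SVP in the gas phase.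

Turning to the level of theory, the barrier in electronic energy above the reactant at its lowest located minimum in the gas phase, always with the saddle point and the minima on both sides as optimised at B3LYP-D3(BJ)/def2-SVP, comes to 28.8 kcal/mol at B3LYP-D3(BJ)/def2-SVP, 35.3 kcal/mol at M06-2X/6-311+G(d,p), 36.1 kcal/mol at M06-2X/6-31G(d) and 34.6 kcal/mol at ωB97M-V/def2-TZVP. Written as a shift, in electronic energy in the gas phase, the change from B3LYP-D3(BJ)/def2-SVP to M06-2X/6-311+G(d,p)//B3LYP-D3(BJ)/def2-SVP raises the barrier, counted from the reactant at its lowest located minimum, by 6.5 kcal/mol. In the same comparison, in electronic energy in the gas phase, the change from B3LYP-D3(BJ)/def2-SVP to M06-2X/6-31G(d)//B3LYP-D3(BJ)/def2-SVP raises the barrier, counted from the reactant at its lowest located minimum, by 7.3 kcal/mol.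

The continuum media come last. For the first of these, going from the gas phase to a conductor-like polarizable continuum model of acetonitrile at B3LYP-D3(BJ)/def2-SVP, in electronic energy, lowers the barrier, counted from the reactant at its lowest located minimum, by 2.5 kcal/mol. Next, going from the gas phase to the SMD (solvation model based on density) continuum model of acetonitrile at B3LYP-D3(BJ)/def2-SVP, in electronic energy, lowers the barrier, counted from the reactant at its lowest located minimum, by 2.6 kcal/mol. The third case is this one: going from the gas phase to a conductor-like polarizable continuum model of toluene at B3LYP-D3(BJ)/def2-SVP, in electronic energy, lowers the barrier, counted from the reactant at its lowest located minimum, by 1.3 kcal/mol.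

The step ends at the product `C=C[C@H](NC(=O)C(F)(F)F)C1CCC1`. The path has a -24.0 kcal/mol reaction energy in electronic energy between the minima at the two ends of the path at ωB97M-V/def2-TZVP//B3LYP-D3(BJ)/def2-SVP in the gas phase. It also has a -24.1 kcal/mol reaction energy in electronic energy between the minima at the two ends of the path at B3LYP-D3(BJ)/def2-SVP in the gas phase. The step has a -17.7 kcal/mol reaction energy in electronic energy between the reactant and the product, each at its lowest located minimum at ωB97M-V/def2-TZVP//B3LYP-D3(BJ)/def2-SVP in the gas phase. The blind forecast of -20.0 kcal/mol for the reaction energy in electronic energy between the reactant and the product, each at its lowest located minimum at ωB97M-V/def2-TZVP//B3LYP-D3(BJ)/def2-SVP in the gas phase came out 2.3 kcal/mol too low.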